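Start with what the forecaster could see: the structures, the bonds that change, the level and the medium. It could see no number of the calculation, so no length, no charge and no energy. You get the same starting view, the step as drawn: `C=[CH2:8].C=[C:4](C)[NH2:5]>>C=[CH:4]C.C=[CH:8][NH2:5]`. Partner A is `C=[CH2:8]`, which bears H8 and C8, and partner B is `C=[C:4](C)[NH2:5]`, which bears C4 and N5.

What can you read off the drawing? H8 leaves C8 and lands on C4, while N5 leaves C4 and lands on C8. So two bonds form, C4-H8 and N5-C8, and two bonds break, C8-H8 and C4-N5. The methyl group stays on C4, and each molecule keeps a carbon-carbon double bond on both sides of the arrow. The reacting atoms C4, N5, C8 and H8 form a ring of four atoms at the transition state.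

What did the forecaster make of this? The forecaster reasoned that a carbon-hydrogen bond and a carbon-nitrogen bond would have to come apart at the same time in a small ring. It argued that no pi system could ease the electron count at that point. It concluded that the barrier should exceed the strength of either bond alone. The forecaster expected the two ends of the step to lie close in energy, since an amino group and a hydrogen would only change vinylic positions. That should give a roughly symmetric, central transition state. The forecaster pictured C4-H8 stretched beyond its normal length yet clearly bonding. The forecaster pictured N5-C8 as a partly made bond in a four-centre array.

Now open the calculation. How long is the new carbon-hydrogen contact at the saddle point? The optimised structure has C4-H8 at 1.60 Å at the transition state. The forecast of 1.45 Å for C4-H8 is 0.15 Å shorter than the calculated value. And the new carbon-nitrogen contact? Here the computed geometry has N5-C8 at 1.50 Å. The forecast of 2.05 Å for N5-C8 is 0.55 Å longer than the calculated value.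

Turn to the bonds that break. The reactant end has C8-H8 at 1.09 Å at the reactant end of the path and C4-N5 at 1.39 Å. At the saddle point those two bonds stand at C8-H8 at 1.60 Å at the transition state and C4-N5 at 1.51 Å.

How far has each bond come? One word on the measure: the bond orders are of Wiberg's kind, in the IAO basis and the charges are IAO charges, at B3LYP-D3(BJ)/def2-SVP. The bonds that form show C4-H8 with a bond order of 0.35 at the transition state and N5-C8 with a bond order of 0.89. The bonds that break show C8-H8 with a bond order of 0.35 and C4-N5 with a bond order of 0.87. Put as progress, C4-H8 has made 37% of its change in bond order, and N5-C8 has made 76% of its change in bond order. On the breaking side, C8-H8 has made 63% of its change in bond order, and C4-N5 has made 25% of its change in bond order. Over the whole ring, the four forming and breaking bonds have made 50% of their change in bond order on average. The blind forecast that the transition state would be central holds: the saddle point is central.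

And the sequence? Along the path N5-C8 changes before C4-H8, and along the path C4-N5 lags behind C8-H8. The path runs in two stages through a single transition state, with no minimum between them.

Next, follow the charge. On the travelling hydrogen you find H8 with a charge of 0.15 e at the reactant end of the path, and then H8 with a charge of -0.10 e at the transition state. Between the molecules, partner B has given up 0.24 e of charge at the transition state, and partner A has taken up 0.24 e of charge at the transition state. The frontier orbitals stand beside that: the gap from the HOMO of partner B to the LUMO of partner A at B3LYP-D3(BJ)/def2-SVP, 5.6 eV, is smaller than the gap from the HOMO of partner A to the LUMO of partner B at B3LYP-D3(BJ)/def2-SVP, 8.6 eV.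

Finally, how high is the climb? First the convention for energies: barriers are counted from the complex of the two partners; unless something else is named they are given in electronic energy, in the gas phase, at M06-2X/def2-TZVP//B3LYP-D3(BJ)/def2-SVP. Now split the saddle point into its two partners. The 76.3 kcal/mol of electronic energy to distort partner A, the 23.0 kcal/mol of electronic energy to distort partner B and the electronic interaction energy of -14.1 kcal/mol between them add up to the barrier of 85.2 kcal/mol in electronic energy above the separated molecules at B3LYP-D3(BJ)/def2-SVP in the gas phase. For the step itself, the calculation gives a 94.3 kcal/mol barrier in electronic energy above the complex of the two partners at M06-2X/def2-TZVP//B3LYP-D3(BJ)/def2-SVP in the gas phase. The blind forecast of 85.0 kcal/mol for the barrier in electronic energy above the complex of the two partners at M06-2X/def2-TZVP//B3LYP-D3(BJ)/def2-SVP in the gas phase lies 9.3 kcal/mol under the calculated value.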